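When nitrogen attacks this chlorine-bearing ring carbon, what has become of the carbon-chlorine bond at the transition state?

The step is drawn as `Fc1cccc(F)c1C#Cc1ccc2c(c1)ncc[c:4]2[Cl:5].c1cn[n-:6]c1>>Fc1cccc(F)c1C#Cc1ccc2c(c1)ncc[c:4]2-[n:6]1cccn1.[Cl-:5]`.

As drawn, the step is an attack by an anionic nucleophile at an aromatic carbon that bears a halogen.

Which bonds have to change? One bond forms, C4-N6, and one breaks, C4-Cl5. The pyrazolide ring stays whole, the substrate keeps its skeleton, and chlorine leaves as chloride.

What sits around the reacting atoms? C4 belongs to a six-membered ring that holds one nitrogen, and that nitrogen stands across the ring from C4. This ring is fused to a carbon-only six-membered ring. C4 bears chlorine and no hydrogen; one neighbour is a ring carbon with a hydrogen, the other a fusion carbon. On the carbon-only ring sits an alkyne, which carries a phenyl ring with two fluorines, one on each side of the alkyne. The pyrazolide is a five-membered ring with two adjacent nitrogens, and N6 is the anionic one as drawn. Its neighbouring nitrogen bears no new bond in the product.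

How long are the two bonds at the saddle point? The transition state has lengths of 2.06 Å for C4-N6 and 1.76 Å for C4-Cl5 at the transition state.

What do these lengths stand against on the two sides of the arrow? The optimised structures have a C4-Cl5 distance of 1.72 Å at the reactant end of the path, and C4-N6 at 1.42 Å at the path's product end.

How far has each bond changed? Here charges and Wiberg bond orders come from GFN2-xTB. The calculation gives C4-N6 with a bond order of 0.34 at the saddle and C4-Cl5 with a bond order of 0.93.

Which partner gives electrons? The pyrazolide has given up charge at the transition state, and the substrate has taken up charge at the saddle point.

How high is the step, and what separates the two sides of the arrow? For the energies, gas-phase electronic energy is meant, counted from the partners' complex, unless noted. Both energies and geometries were taken from OrbMol v2, which is a neural network potential. The calculation gives the step a barrier of 7.7 kcal/mol. Computed, the step closes with a reaction energy of -39.8 kcal/mol, from one end of the path to the other, with the products still together as one complex. One initial conformer stands behind the barrier. The potential imitates ωB97M-V in def2-TZVPD. A correction fitted to DFT on similar steps lowered the energy of the saddle point by three tenths of a kcal/mol.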